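`C/[N+:7]([CH2-:5])=[CH:9]/C.CCOC(=O)C[C:8]#[CH:6]`

Count the ring before believing anything about it. Five reacting atoms form the ring in which the bonds change: C5, N7 and C9 on one partner, C6 and C8 on the other. As drawn, the reaction is `C/[N+:7]([CH2-:5])=[CH:9]/C.CCOC(=O)C[C:8]#[CH:6]>>CCOC(=O)C[C:8]1=[CH:6][CH2:5][N:7](C)[C@H:9]1C`. As drawn, from left to right, this step is a 1,3-dipolar cycloaddition of an azomethine ylide to an alkyne.

One partner, `C/[N+:7]([CH2-:5])=[CH:9]/C`, carries the positive formal charge on N7 and the negative one on C5; N7 is double-bonded to C9 and bears a methyl group, and C9 bears a methyl group of its own. The other partner, `CCOC(=O)C[C:8]#[CH:6]`, ends in a triple bond between C8 and C6; C6 is the terminal carbon with its hydrogen, and C8 is attached through a methylene to the ester group. Now read the right-hand side, `CCOC(=O)C[C:8]1=[CH:6][CH2:5][N:7](C)[C@H:9]1C`. C9 is bonded to C8 and C5 to C6, so two bonds form, C9-C8 and C5-C6, and a ring of five atoms closes through N7. C9-N7 drops to a single bond. C8-C6, triple on the left, is drawn double on the right. The formal charges of the left-hand side are gone from the drawing of the right.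

That much the drawings settle. What they leave open is the path between their two ends, and for that the one witness is the calculation. The setting, unless another is named: electronic energy, B3LYP-D3(BJ)/def2-SVP, the gas phase, with a barrier measured from the complex of the two partners. By bond order is meant the Wiberg bond order in the IAO basis.

How far apart do C9 and C8 stand, and C5 and C6, at the opening of the stretch? The point at 2% of the stretch of the path in which the bonds change has an electronic energy at B3LYP-D3(BJ)/def2-SVP in the gas phase of 2.4 kcal/mol above the complex of the two partners, with 2.79 Å for C9-C8 (bond order 0.07), 2.75 Å for C5-C6 (0.08).

Where, then, does the transition state lie? 25% of the stretch of the path in which the bonds change lies before the transition state. How high does it stand? The calculation gives a barrier of 4.7 kcal/mol in electronic energy above the complex of the two partners at B3LYP-D3(BJ)/def2-SVP in the gas phase. Beside it stands a barrier of 6.0 kcal/mol in electronic energy above the complex of the two partners at ωB97M-V/def2-TZVP//B3LYP-D3(BJ)/def2-SVP in the gas phase. How far have the two forming bonds come at that saddle point? The two forming bonds have made 20% of their change in bond order at the transition state, on average: by that measure (under 40% early, over 60% late) it is early; where it lies on the way, in per cent of the stretch, is another measure. Is either of C5-C6 and C9-C8 in front there? C5-C6 and C9-C8 are about equally far along at the transition state.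

And over the path as a whole, do C5-C6 and C9-C8 change together, or one after the other? Along the path C5-C6 and C9-C8 change together. At what point has each of the two made its half of the change? C9-C8 has made half of its change by 50% of the stretch of the path in which the bonds change, and C5-C6 has made half of its change by 47% of that stretch. The path runs in one stage.

What do C9-C8 and C5-C6 measure near the close of the stretch? The point at 97% of the stretch of the path in which the bonds change has an electronic energy at B3LYP-D3(BJ)/def2-SVP in the gas phase of 63.6 kcal/mol below the complex of the two partners, with 1.63 Å for C9-C8 (bond order 0.93), 1.61 Å for C5-C6 (0.97). From the point at 97% of that stretch the energy has 14.8 kcal/mol yet to fall to the minimum at the product end of the path. For the whole step the calculation finds a reaction energy of -78.4 kcal/mol in electronic energy between the minima at the two ends of the path at B3LYP-D3(BJ)/def2-SVP in the gas phase.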